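We start with what the forecaster could see and what it could not. On the board stands `Clc1ccccc1[N:2]=[N+:9]=[N-:8].COC[C:4]#[CH:3]>>COC[c:4]1[n:2](-c2ccccc2Cl)[n:9][n:8][cH:3]1`. The forecaster could see these structures, the bonds that form, the level, the medium and the question put to it. It could see no number from the calculation: no energy, no length, no charge.

The step drawn here, read from left to right, is a 1,3-dipolar cycloaddition of an azide to an alkyne. Partner A is `[N-:8]=[N+:9]=[N:2]c1ccccc1Cl`, which bears N2, N8 and N9, and partner B is `[CH:3]#[C:4]COC`, which bears C3 and C4.

Let us read the drawing slowly, with the chalk in hand. N2 carries the benzene ring, and the chlorine sits on the ring carbon next to the point of attachment. N9 stands in the middle of the chain of three nitrogens with the formal positive charge, and N8 stands at the end of that chain with the formal negative charge. In the alkyne, C4 carries the methoxymethyl group and C3 carries a hydrogen. Two new bonds form, N2-C4 and N8-C3. The substituted nitrogen meets the substituted carbon, and the two bare ends meet each other. The product is drawn with a five-membered ring, and its two substituents stand on neighbouring ring atoms.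

What should somebody with this drawing alone say? The forecaster reasoned that the step would have no metal and no strong electronic push and pull to help it. It expected neither the chlorinated ring nor the methoxymethyl group to help much. The forecaster concluded that the reaction should be sluggish. The forecaster reasoned that N2-C4 would form between the aryl ring and the methoxymethyl group. It thought that such a bond should form late along the path. It expected N2-C4 to be the longer partial bond at the saddle point. It expected N8-C3 to be the shorter one. The forecaster judged the closing of the ring to be strongly exothermic. It reasoned that such a step should have a saddle point close to the reactants. The forecaster concluded that the transition state would be early.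

Now we turn to the calculation. Here the level is ωB97M-V/def2-TZVP//B3LYP-D3(BJ)/def2-SVP in the gas phase, energies are told in enthalpy and a barrier is measured from the separated molecules, save where something else is named. We begin with the whole step, from the two molecules to the ring, and the calculation arrives at a reaction energy that comes to -71.3 kcal/mol between the separate, relaxed molecules of the two sides, in enthalpy at ωB97M-V/def2-TZVP//B3LYP-D3(BJ)/def2-SVP in the gas phase. How high is the pass on the way there? Level after level on the same structures (the saddle point and the minima on both sides, from B3LYP-D3(BJ)/def2-SVP), the barrier in enthalpy above the separated molecules in the gas phase reads 9.9 kcal/mol at B3LYP-D3(BJ)/def2-SVP, 15.4 kcal/mol at B3LYP/6-31G(d), 8.1 kcal/mol at B3LYP-D3(BJ)/6-31G(d), 14.1 kcal/mol at ωB97X-D/def2-SVP and 16.4 kcal/mol at ωB97M-V/def2-TZVP. The blind forecast of 24.0 kcal/mol for the barrier in enthalpy above the separated molecules at ωB97M-V/def2-TZVP//B3LYP-D3(BJ)/def2-SVP in the gas phase turned out 7.6 kcal/mol too high.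

Which frontier orbitals are on offer across the two molecules? We write down the HOMO of partner A at -6.4 eV at B3LYP-D3(BJ)/def2-SVP and the LUMO of partner A at -1.3 eV at B3LYP-D3(BJ)/def2-SVP. Next to them we write the HOMO of partner B at -7.4 eV at B3LYP-D3(BJ)/def2-SVP and the LUMO of partner B at 0.6 eV at B3LYP-D3(BJ)/def2-SVP. The gap from the HOMO of partner A to the LUMO of partner B at B3LYP-D3(BJ)/def2-SVP, 7.0 eV, is larger than the gap from the HOMO of partner B to the LUMO of partner A at B3LYP-D3(BJ)/def2-SVP, 6.1 eV.

Now we look at the saddle point itself, taking one forming bond at a time and beginning at the substituted end. The optimised structure has N2-C4 at 2.24 Å at the transition state. The forecast of 2.30 Å for N2-C4 turned out 0.06 Å too long, which counts as a hit. At the other end of the nitrogen chain we read N8-C3 at 2.09 Å. The forecast of 2.12 Å for N8-C3 turned out 0.03 Å too long, which counts as a hit. For scale, we add N2-C4 at 1.37 Å at the product end of the path and N8-C3 at 1.36 Å.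

Distances tell us where the atoms stand, so let us turn from distances to electrons, with one convention on the board. The charges are IAO charges and the bond orders are of Wiberg's kind, in the IAO basis, at B3LYP-D3(BJ)/def2-SVP. The saddle point shows N2-C4 with a bond order of 0.25 at the transition state and N8-C3 with a bond order of 0.34. Two neighbouring bonds belong beside them: N9-N8 with a bond order of 2.10 and C4-C3 with a bond order of 2.52.

What about the charges on the four reacting atoms? We take each atom in turn, beginning with the nitrogens. We pair N2 with a charge of -0.25 e at the reactant end of the path with N2 with a charge of -0.18 e at the transition state. We pair N8 with a charge of -0.17 e at the reactant end of the path with N8 with a charge of -0.14 e at the transition state. On the alkyne we pair C4 with a charge of -0.05 e at the reactant end of the path with C4 with a charge of -0.03 e at the transition state, and C3 with a charge of -0.22 e at the reactant end of the path with C3 with a charge of -0.21 e at the transition state. Counted by molecule, partner A has taken up 0.04 e of charge at the transition state, and partner B has given up 0.04 e of charge at the transition state.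

One question remains on the board: where on the path does this saddle point stand? Along the path the bonds change in one stage. N2-C4 has made 21% of its change in bond order at the transition state, and N8-C3 has made 26% of its change in bond order. On average the two forming bonds stand at 23% of their change in bond order. The calculation adds a synchronicity of 0.89 at the transition state. The blind forecast that the transition state would be early holds: the saddle point is early.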